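`O=[c:7]1[o:6][n:8][c:9](-[c:1]2ccccc2C(F)(F)F)[o:2]1>>O=[C:7]=[O:6].FC(F)(F)c1cccc[c:1]1[N:8]=[C:9]=[O:2]`

`O=[c:7]1[o:6][n:8][c:9](-[c:1]2ccccc2Br)[o:2]1>>O=[C:7]=[O:6].Brc1cccc[c:1]1[N:8]=[C:9]=[O:2]`

The two reactions drawn here belong to one class: read from left to right, each is a loss of carbon dioxide from a dioxazolone to an isocyanate (the Lossen type).

What stays the same in the trifluoromethyl member and the bromo member is the whole reacting core: a five-membered ring of C7, O6, N8, C9 and O2, with an aryl ring attached to C9 through C1. C7 is the ring's carbonyl carbon, and it sits between the two ring oxygens, O2 and O6. N8 is the only nitrogen, bonded to O6 on one side and to C9 on the other.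

Follow the aryl ring across the arrow and you see it change its address: it starts on C9 and ends on N8. C1-N8 forms, and that is the one new bond. Three bonds break: C1-C9, N8-O6 and C7-O2. The five-membered ring is gone from the drawing on the right. C9-O2 rises to a double bond, and so does O6-C7.

The one change between the two members is on the aryl ring, on the carbon next to C1. The trifluoromethyl member carries a trifluoromethyl group there, and the bromo member carries a bromine atom. That carbon is one atom away from the bonds that change at C1, and its group stays on it throughout.

The products are carbon dioxide, made of C7, O6 and the carbonyl oxygen, and an aryl isocyanate, made of the aryl ring with N8, C9 and O2 attached at C1.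

Each structure is the one optimised at B3LYP-D3(BJ)/def2-SVP, whatever the level of its energy; every barrier below is an electronic energy in the gas phase; a barrier means, for both members, the height above the reactant at its lowest located minimum; two barriers that lie 1.0 kcal/mol or less apart count as too close to call.

The trifluoromethyl member comes to a barrier of 39.5 kcal/mol at B3LYP-D3(BJ)/def2-SVP, the bromo member to one of 38.8 kcal/mol, a gap of 0.7 kcal/mol: too close to call.

At ωB97M-V/def2-TZVP the calculation gives 42.5 kcal/mol for the trifluoromethyl member and 41.2 kcal/mol for the bromo member; the gap is 1.3 kcal/mol, and the lower barrier is the bromo member's.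

The barriers move by +3.0 kcal/mol for the trifluoromethyl member and by +2.4 kcal/mol for the bromo member between B3LYP-D3(BJ)/def2-SVP and ωB97M-V/def2-TZVP; the bromo member's barrier less the trifluoromethyl member's makes a gap of -0.7 kcal/mol before the change and of -1.3 kcal/mol after, a move of 0.6 kcal/mol.

Across 269 counted pairs of 190 reactions in this class, a barrier's move has a median size of 3.3 kcal/mol, a gap's move one of 0.3 kcal/mol, and eight of ten gaps move by no more than 0.7 kcal/mol; of the 63 pairs whose gap is called at B3LYP-D3(BJ)/def2-SVP, the order at ωB97M-V/def2-TZVP is the same in 34, the reverse in 1 and too close to call in 28; this pair is one of those counted.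

Should a further pair of this class come up, what the gap is at B3LYP-D3(BJ)/def2-SVP serves as the estimate at ωB97M-V/def2-TZVP, and eight of ten stay within 0.7 kcal/mol of that; the barriers themselves move at least twice as far: 3.3 kcal/mol in the median against 0.3 kcal/mol; these numbers are on the change of level alone, not on how true either level is.

The gap of this pair moves by 0.6 kcal/mol, which lies within the 0.7 kcal/mol that covers eight cases of ten; too close to call at B3LYP-D3(BJ)/def2-SVP, the pair's order is called at ωB97M-V/def2-TZVP: the bromo member has the lower barrier.

How often such an estimate holds was counted on some computed cases of the class; for further cases it may hold less often.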